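Notes to self: the lactone `O=[C:5]1[O:6][CH2:4][CH:2]=[CH:8][C@@H:9]1c1ccoc1` losing carbon dioxide. Start with what hangs where. C9 carries the furyl group and one hydrogen, and it is bonded to the carbonyl carbon C5 and to the alkene carbon C8. C5 holds the carbonyl oxygen and the ring oxygen O6. O6 is bonded to the methylene carbon C4, and C4 is bonded to C2, the other end of the double bond with C8. The molecule is a six-membered ring with the furyl group beside the carbonyl.

Now compare the two sides. C9-C5 breaks and C4-O6 breaks, and that releases carbon dioxide from the ring. C9-C8 rises to a double bond. C2-C4 rises to a double bond as well. O6-C5 rises to a double bond too. C8-C2 drops to a single bond. What remains is the diene `[CH2:4]=[CH:2]/[CH:8]=[CH:9]\c1ccoc1`, with the furyl group on its C9 end.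

From the structures one would expect all of this in a single pericyclic event, with no intermediate. The forecaster reasoned that C9 would take on partial radical character as its bond to C5 stretched. It thought the furyl group would delocalize that character. The barrier should then come out somewhat below that of the bare parent lactone. The forecaster argued that the furyl group would extend the conjugation of the diene. It judged that the stability of carbon dioxide would make up for the sigma bonds lost, so that the fragments should lie below the lactone in electronic energy.

Time to put energies on this. Barriers are counted from the reactant at its lowest located minimum; unless something else is named they are given in electronic energy, in the gas phase, at ωB97M-V/def2-TZVP//B3LYP-D3(BJ)/def2-SVP. For the climb to the saddle point, the calculation arrives at a barrier in electronic energy above the reactant at its lowest located minimum at ωB97M-V/def2-TZVP//B3LYP-D3(BJ)/def2-SVP in the gas phase that comes to 47.3 kcal/mol. On that height, the blind forecast of 31.0 kcal/mol for the barrier in electronic energy above the reactant at its lowest located minimum at ωB97M-V/def2-TZVP//B3LYP-D3(BJ)/def2-SVP in the gas phase lies 16.3 kcal/mol under the calculated value. The balance between the two sides comes next, and the computed result is a reaction energy of -0.7 kcal/mol in electronic energy between the separate, relaxed molecules of the two sides at ωB97M-V/def2-TZVP//B3LYP-D3(BJ)/def2-SVP in the gas phase. The blind forecast of -13.0 kcal/mol for the reaction energy in electronic energy between the separate, relaxed molecules of the two sides at ωB97M-V/def2-TZVP//B3LYP-D3(BJ)/def2-SVP in the gas phase lies 12.3 kcal/mol under the calculated value.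

Now keep the same geometries and vary only the method. The barrier in electronic energy above the reactant at its lowest located minimum in the gas phase, always with the saddle point and the minima on both sides as optimised at B3LYP-D3(BJ)/def2-SVP, comes to 40.8 kcal/mol at B3LYP-D3(BJ)/def2-SVP, 40.9 kcal/mol at B3LYP/6-31G(d), 39.4 kcal/mol at B3LYP-D3(BJ)/6-31G(d), 48.7 kcal/mol at ωB97X-D/def2-SVP and 47.3 kcal/mol at ωB97M-V/def2-TZVP. Taking the shifts in turn, set against B3LYP-D3(BJ)/def2-SVP, B3LYP/6-31G(d)//B3LYP-D3(BJ)/def2-SVP moves the barrier, counted from the reactant at its lowest located minimum, by 0.1 kcal/mol, which counts as about the same, both in electronic energy in the gas phase. Next, set against B3LYP-D3(BJ)/def2-SVP, B3LYP-D3(BJ)/6-31G(d)//B3LYP-D3(BJ)/def2-SVP lowers the barrier, counted from the reactant at its lowest located minimum, by 1.4 kcal/mol, both in electronic energy in the gas phase. Then set against B3LYP-D3(BJ)/def2-SVP, ωB97X-D/def2-SVP//B3LYP-D3(BJ)/def2-SVP raises the barrier, counted from the reactant at its lowest located minimum, by 7.9 kcal/mol, both in electronic energy in the gas phase.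

Last comes the surrounding medium, for the same saddle point. Going from the gas phase to a conductor-like polarizable continuum model of acetonitrile at B3LYP-D3(BJ)/def2-SVP, in electronic energy, moves the barrier, counted from the reactant at its lowest located minimum, by 0.8 kcal/mol, which counts as about the same. Next, going from the gas phase to the SMD (solvation model based on density) continuum model of acetonitrile at B3LYP-D3(BJ)/def2-SVP, in electronic energy, moves the barrier, counted from the reactant at its lowest located minimum, by 0.2 kcal/mol, which counts as about the same. Swapping the solvent, going from the gas phase to a conductor-like polarizable continuum model of toluene at B3LYP-D3(BJ)/def2-SVP, in electronic energy, moves the barrier, counted from the reactant at its lowest located minimum, by 0.4 kcal/mol, which counts as about the same. And finally, going from the gas phase to the SMD (solvation model based on density) continuum model of toluene at B3LYP-D3(BJ)/def2-SVP, in electronic energy, moves the barrier, counted from the reactant at its lowest located minimum, by 0.1 kcal/mol, which counts as about the same.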